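At the reactant end of the path stand two partners, `C=N` and `CNC=O`, and a sceptic starts by reading only what is drawn. With labels on the reacting atoms, the reaction is `N=[CH2:1].C[NH:4][CH:9]=O>>[H]/N=[CH:1]/[NH:4]C.O=[CH2:9]`. In `[CH2:1]=N`, C1 carries H1 and a double bond to nitrogen. In `C[NH:4][CH:9]=O`, N4 carries the methyl group and is joined to C9, and C9 carries a double bond to oxygen. On the product side, N4 is bonded to C1 in `[H]/N=[CH:1]/[NH:4]C`, and the former H1 is bonded to C9 in `[CH2:9]=O`. Read off that drawing, two bonds form and two break: C9-H1 forms, N4-C1 forms, C1-H1 breaks, N4-C9 breaks. H1 and N4 swap places between C1 and C9, and the reacting atoms C1, H1, C9 and N4 form a ring of four atoms at the transition state. The drawing leaves open how high the path climbs, where its saddle point lies and in what sequence these bonds change.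

Two conventions have to be fixed before any number is trusted. Unless something else is named, an energy here is an electronic energy at B3LYP-D3(BJ)/def2-SVP in the gas phase, and a barrier is counted from the complex of the two partners. Further, bond orders are Wiberg bond orders in the IAO basis.

Where do the four bonds stand at a point near the start of the stretch, with N4-C1 the one to watch? At 24% of the stretch of the path in which the bonds change the electronic energy at B3LYP-D3(BJ)/def2-SVP in the gas phase is 50.2 kcal/mol above the complex of the two partners, with C9-H1 at 2.41 Å (bond order 0.01), N4-C1 at 1.77 Å (0.48), C1-H1 at 1.12 Å (0.91), N4-C9 at 1.43 Å (0.99).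

A sequence needs the whole path. Do the bonds change together or one after the other? Along the path N4-C1 changes before N4-C9; along the path C1-H1 lags behind N4-C1, and along the path C9-H1 lags behind N4-C1. Along the path the bonds change in one stage. And H1: does C1 let it go in step with C9 taking it up? Along the path C1-H1 and C9-H1 change together.

Where, then, does the transition state lie? The transition state lies at 56% of the stretch of the path in which the bonds change, and judged by how far the bond changes have come, the transition state is central. At that saddle point, has N4-C1 really outrun N4-C9? At the transition state, N4-C1 is further along than N4-C9. How high does the saddle point stand? The computed climb comes out as a 65.6 kcal/mol barrier in electronic energy above the complex of the two partners at B3LYP-D3(BJ)/def2-SVP in the gas phase. Beside it stands a 68.9 kcal/mol barrier in electronic energy above the complex of the two partners at ωB97M-V/def2-TZVP//B3LYP-D3(BJ)/def2-SVP in the gas phase.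

Past the saddle point, what remains of C1-H1 and N4-C9? At 74% of the stretch of the path in which the bonds change the electronic energy at B3LYP-D3(BJ)/def2-SVP in the gas phase is 39.8 kcal/mol above the complex of the two partners, with C9-H1 at 1.14 Å (bond order 0.84), N4-C1 at 1.44 Å (0.98), C1-H1 at 1.98 Å (0.03), N4-C9 at 1.73 Å (0.49). The point at 74% of that stretch is not the path's end: its energy stands 32.7 kcal/mol above the minimum at the product end of the path. The calculation gives a reaction energy in electronic energy between the minima at the two ends of the path at B3LYP-D3(BJ)/def2-SVP in the gas phase that comes to 7.1 kcal/mol.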